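In the reaction as drawn, `C[Se:7]c1ccncc1.FC(F)(F)[C:8](=[O:9])[O:3][OH:4]>>C[Se@@:7](c1ccncc1)=[O:4].FC(F)(F)[C:8]([OH:9])=[O:3]`, Se7 carries a methyl group and a pyridine ring, joined through the ring carbon para to the nitrogen. The peracid's O4 carries H4 and is bonded to O3, and O3 sits on C8, which also bears the trifluoromethyl group and the doubly bonded O9.

The step drawn here, read from left to right, is an oxidation of a selenide to the selenoxide by a peracid.

On the left stand two neutral molecules. The selenide holds Se7 in two single bonds to carbon, and the peracid has a chain of two oxygens, O3 and O4, running from the carbonyl carbon C8 out to H4. On the right stand the selenoxide and trifluoroacetic acid. In the selenoxide, Se7 bears the methyl group, the pyridine ring and O4, drawn with a double bond, and the drawing marks Se7 as a stereocentre. In the acid, C8 bears the trifluoromethyl group, O3 as the carbonyl oxygen and O9 as the hydroxyl oxygen, with the former H4 on O9.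

Two bonds are new on the product side: Se7-O4 and H4-O9. Two are gone: O4-O3 and O4-H4. O4 passes from O3 to Se7, where it ends with Se7 as its one partner, and H4 passes from O4 to O9. At C8 the two carbon-oxygen bonds trade roles: O3-C8 rises to a double bond, and C8-O9 drops to a single bond.

The energies are electronic, in the gas phase; reaction energies are differences between the separate, relaxed molecules of the two sides; the geometries come from B3LYP-D3(BJ)/def2-SVP and stay the same at both levels. This step's reaction energy reads -26.0 kcal/mol at B3LYP-D3(BJ)/def2-SVP and -32.9 kcal/mol at B3LYP-D3(BJ)/def2-TZVP; that is a shift of -6.9 kcal/mol. In this class, with 47 steps counted, the shift has a median of -7.0 kcal/mol, eight of ten from -7.6 kcal/mol to -5.8 kcal/mol; this step is among those counted and lies inside that span. For a further step in this class, the class's rule gives that step's reaction energy at B3LYP-D3(BJ)/def2-TZVP as the one at B3LYP-D3(BJ)/def2-SVP less 7.0 kcal/mol, allowing 1.2 kcal/mol, as far as that span reaches from the median; it is the shift's spread that the margin measures: how near either level comes to the true value is another matter. Worked on this step, -26.0 kcal/mol less 7.0 kcal/mol makes -33.0 kcal/mol; at B3LYP-D3(BJ)/def2-TZVP the calculation gives -32.9 kcal/mol; the two values lie 0.1 kcal/mol apart, inside the margin; taken over unchanged, the value at B3LYP-D3(BJ)/def2-SVP would lie 6.9 kcal/mol from the one at B3LYP-D3(BJ)/def2-TZVP.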